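Which bonds have to be made and broken in `C[C:9]1=[CH:3]C[CH:5]=[CH:2]1.O=C[C:1](Br)=[CH2:8]>>C[C:9]1=[CH:2][C@@H:5]2C[C@H:3]1[C@@:1](Br)(C=O)[CH2:8]2`?

Two bonds have to be made, C3-C1 and C5-C8, and the drawing shows none that has to be broken outright. As drawn, from left to right, this step is a Diels-Alder reaction.

Take the left side one molecule at a time. The diene `C[C:9]1=[CH:3]C[CH:5]=[CH:2]1` is a five-membered carbon ring, and walking round it you meet C9, C3, an unlabelled methylene carbon, C5 and C2. A methyl group sits on C9, and C3 and C5 each carry one hydrogen. Its double bonds are C3-C9 and C2-C5. The partner `[CH2:8]=[C:1](Br)C=O` is an open chain: C1 bears a bromine atom and a formyl group and is double-bonded to C8, a methylene end.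

The right side is one molecule, the bicyclic `C[C:9]1=[CH:2][C@@H:5]2C[C@H:3]1[C@@:1](Br)(C=O)[CH2:8]2`. In it, C3-C9 drops to a single bond, and so does C2-C5, while C9-C2 rises to a double bond. C1-C8 drops to a single bond as well. C1 is now bonded to bromine, the formyl carbon, C3 and C8. The unlabelled methylene carbon bridges C3 and C5, and the drawing gives C1, C3 and C5 each a defined configuration.

All energies are electronic energies in the gas phase; by reaction energy is meant the difference between the separate, relaxed molecules of the two sides; one set of geometries, optimised at B3LYP-D3(BJ)/def2-SVP, serves both levels.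

This step's reaction energy reads -30.8 kcal/mol at B3LYP-D3(BJ)/def2-SVP and -23.4 kcal/mol at B3LYP-D3(BJ)/def2-TZVP: the reaction energy shifts by +7.4 kcal/mol.

Over 4,069 counted steps of this class, the same change of level shifts the reaction energy by +7.6 kcal/mol in the median, by +5.0 kcal/mol to +8.9 kcal/mol in eight of ten; this step, one of those counted, lies inside that span.

As to a further step of the class, the class's rule gives its reaction energy at B3LYP-D3(BJ)/def2-TZVP as the one at B3LYP-D3(BJ)/def2-SVP plus 7.6 kcal/mol, with a margin of 2.6 kcal/mol, as far as that span reaches from the median; such a margin covers the move from one level to the other and says nothing of the error left at the second.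

Worked on this step, -30.8 kcal/mol plus 7.6 kcal/mol makes -23.2 kcal/mol; at B3LYP-D3(BJ)/def2-TZVP the calculation gives -23.4 kcal/mol, 0.2 kcal/mol away, inside the margin. On the same geometries the more reliable ωB97M-V/def2-TZVP gives this step a reaction energy of -32.7 kcal/mol.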